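`C1CC1[C:7]#[N+:3][O-:6].CC(=O)[C:1]#[CH:9]`

Two bonds have to be made, C7-C1 and O6-C9, and the reaction as drawn is `C1CC1[C:7]#[N+:3][O-:6].CC(=O)[C:1]#[CH:9]>>CC(=O)[c:1]1[c:7](C2CC2)[n:3][o:6][cH:9]1`.

As drawn, from left to right, this step is a 1,3-dipolar cycloaddition of a nitrile oxide to an alkyne.

In the left-hand partner, C7 carries a cyclopropyl ring and is joined by a triple bond to N3. N3 bears a formal positive charge and is bonded to O6, which bears a formal negative charge. In the second partner, C1 carries an acetyl group and is joined by a triple bond to C9, and C9 carries one hydrogen.

On the right of the arrow, C1, C7, N3, O6 and C9 stand in one five-membered ring. Three of these atoms, C7, N3 and O6, come from the first partner, and two, C1 and C9, from the second. C7 is bonded to C1 and to N3, O6 to N3 and to C9, and C9 to C1. The acetyl group sits on C1 and the cyclopropyl ring on C7, so these two substituents end up on neighbouring ring atoms, while C9 with its hydrogen stands next to O6. The carbonyl of the acetyl group and the cyclopropyl ring are drawn alike on both sides. C7-N3 and C1-C9 are triple bonds in the partners, and both lie inside the ring of the product. N3-O6 lies in it as well.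

The path from the partners to the ring comes next. Here the level is B3LYP-D3(BJ)/def2-SVP in the gas phase, energies are told in electronic energy and a barrier is measured from the complex of the two partners, save where something else is named. The bond orders are of Wiberg's kind, in the IAO basis and the charges are IAO charges.

The atoms to watch are C7 and C1, and O6 and C9. Once 4% of the stretch of the path in which the bonds change lies behind, the electronic energy at B3LYP-D3(BJ)/def2-SVP in the gas phase has come to 10.8 kcal/mol above the complex of the two partners; C7-C1 measures 2.56 Å (bond order 0.06), O6-C9 measures 2.43 Å (0.09).

Where does the transition state lie? The transition state lies at 28% of the stretch of the path in which the bonds change.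

How high does it stand? The calculation gives a barrier of 15.0 kcal/mol at B3LYP-D3(BJ)/def2-SVP in the gas phase, in electronic energy, above the complex of the two partners. Beside it stands a barrier of 16.0 kcal/mol at ωB97M-V/def2-TZVP//B3LYP-D3(BJ)/def2-SVP in the gas phase, in electronic energy, above the complex of the two partners.

Is this transition state early or late? Early or late is judged here by the bond orders: on average the two forming bonds have come 19% of their way at the transition state (early under 40%, late over 60%), which makes it early; the place on the way, in per cent of the stretch, is a second measure. Along the path the bonds change in one stage.

Now C7 and C1 once more, with O6 and C9. Once 76% of the stretch of the path in which the bonds change lies behind, the electronic energy at B3LYP-D3(BJ)/def2-SVP in the gas phase has come to 28.4 kcal/mol below the complex of the two partners; C7-C1 measures 1.68 Å (bond order 0.94), O6-C9 measures 1.71 Å (0.85). From the point at 76% of that stretch the energy has 49.1 kcal/mol yet to fall to the minimum at the product end of the path. The whole step carries a reaction energy of -77.5 kcal/mol at B3LYP-D3(BJ)/def2-SVP in the gas phase, in electronic energy, between the minima at the two ends of the path.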